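Draw the diene of the fluoro member, `[CH2:6]=[C:3](C)[C:5](=[CH2:2])F`, and look at what sits around its reacting ends. It is a chain of four carbons, C2, C5, C3 and C6, with double bonds at C2-C5 and C3-C6. C2 and C6 are bare methylene ends. C5 carries the fluorine and C3 carries a methyl group, and each end of the chain has a substituted carbon right beside it. The other reactant is the same in every member: `[O:7]=[CH:8]CF`, an aldehyde whose carbonyl carbon C8 bears a fluoromethyl group and whose oxygen is O7.

The reaction as drawn is `C[C:3](=[CH2:6])[C:5](F)=[CH2:2].FC[CH:8]=[O:7]>>C[C:3]1=[C:5](F)[CH2:2][C@H:8](CF)[O:7][CH2:6]1`. Two new bonds form, C2-C8 and C6-O7, and they tie the two molecules into a six-membered ring holding one oxygen. C5-C3 rises to a double bond. C2-C5 drops to a single bond, C3-C6 drops to a single bond, and C8-O7 drops to a single bond. In the product, the group on C5 and the methyl group on C3 both sit on the ring double bond, and the fluoromethyl group sits on C8, next to O7. Every member makes and changes these same bonds, and the labels stay the same throughout.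

One thing differs from member to member: the group on C5. That carbon is bonded directly to C2, the end that takes the carbonyl carbon, and it stands two bonds away from C6. The methoxy diene, `[CH2:6]=[C:3](C)[C:5](=[CH2:2])OC`, puts an oxygen on C5, with a methyl group behind that oxygen. The methoxycarbonyl diene, `[CH2:6]=[C:3](C)[C:5](=[CH2:2])C(=O)OC`, puts a carbon on C5, the carbonyl carbon of an ester group, and the two oxygens of the ester sit on that carbon. The chloro diene, `[CH2:6]=[C:3](C)[C:5](=[CH2:2])Cl`, puts a chlorine there, and it pairs with the fluoro member as a diene with a single halogen atom on C5. As drawn, then, the members fall into three groups: a halogen on C5, an oxygen on C5, and an ester carbon on C5.

Before any number comes a forecast made from the structures alone. The forecaster reasoned that the diene would act as the nucleophile and the aldehyde as the electrophile. It reasoned that the barrier would depend mostly on how well the group on C5 could push electron density toward C2. The forecaster expected the methoxy group to be the strongest donor and to give the lowest barrier by a clear margin. The ester group was expected to pull density out of the diene and to give the highest barrier. The two halogens should sit between those two. The forecaster thought that fluorine would damp the diene more than chlorine, and that the chloro diene would react slightly more easily than the fluoro one.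

Energies are given in electronic energy at ωB97M-V/def2-TZVP//B3LYP-D3(BJ)/def2-SVP in the gas phase and a barrier is counted from the separated molecules, unless something else is named. Each member's transition state is the exo one; the endo paths are not compared here. Now to the climb for each diene: the blind forecast that the barriers would rise in the order the methoxy member, the chloro member, the fluoro member and the methoxycarbonyl member holds as far as the calculation tells them apart: in rising order of the barrier in electronic energy above the separated molecules at ωB97M-V/def2-TZVP//B3LYP-D3(BJ)/def2-SVP in the gas phase: the methoxy member, 20.4 kcal/mol; the chloro member, 22.8 kcal/mol, and the methoxycarbonyl member, 23.0 kcal/mol, and the fluoro member, 23.1 kcal/mol, about the same. Seen as one series, the four members span a range of 2.7 kcal/mol between the lowest and the highest value of the barrier in electronic energy above the separated molecules at ωB97M-V/def2-TZVP//B3LYP-D3(BJ)/def2-SVP in the gas phase in the series.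

The next thing to ask about is the overall energy change. What does each ring closure give back, once the two molecules have become the product? In rising order of the reaction energy in electronic energy between the separate, relaxed molecules of the two sides at ωB97M-V/def2-TZVP//B3LYP-D3(BJ)/def2-SVP in the gas phase: the methoxycarbonyl member, -35.0 kcal/mol; the chloro member, -32.4 kcal/mol; the fluoro member, -30.3 kcal/mol; the methoxy member, -26.9 kcal/mol.

Next comes the structure at the top of the climb, where a chemist wants to know how close the reacting atoms have come. Take C6 and O7, the pair that closes the carbon-oxygen bond. In rising order of the length of C6-O7 at the transition state: the methoxycarbonyl member, 2.10 Å, and the chloro member, 2.12 Å, and the fluoro member, 2.13 Å, about the same; the methoxy member, 2.31 Å. Then the other pair, C2 and C8. The calculation has a C2-C8 distance of 1.84 Å at the transition state of the methoxy member, and beside it a C2-C8 distance of 1.98 Å at the transition state of the fluoro member. The remaining two members come with a C2-C8 distance of 2.01 Å at the transition state of the chloro member and a C2-C8 distance of 2.03 Å at the transition state of the methoxycarbonyl member.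

The next questions go beyond distances. The bond orders are of Wiberg's kind, in the IAO basis and the charges are IAO charges, at B3LYP-D3(BJ)/def2-SVP. Bond by bond, at the transition state of the methoxy member, C2-C8 is further along than C6-O7. The halogen pair comes next: at the transition state of the fluoro member, C6-O7 is less advanced than C2-C8, and C2-C8 is further along than C6-O7 at the transition state of the chloro member.

How evenly do the two new bonds grow in each member? The optimised structures have a synchronicity of 0.57 at the transition state of the methoxy member and a synchronicity of 0.76 at the transition state of the fluoro member. Alongside these stand a synchronicity of 0.78 at the transition state of the chloro member and a synchronicity of 0.83 at the transition state of the methoxycarbonyl member.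

How much of the new bonding is in place at the top? On average the two forming bonds stand at 41% of their change in bond order at the transition state of the methoxy member, and on average the two forming bonds stand at 40% of their change in bond order at the transition state of the fluoro member. On average the two forming bonds stand at 39% of their change in bond order at the transition state of the chloro member, and on average the two forming bonds stand at 39% of their change in bond order at the transition state of the methoxycarbonyl member.

That brings up the place of each saddle point on the path. The transition state of the methoxy member is central, and the transition state of the fluoro member is central. The transition state of the chloro member is early, and the transition state of the methoxycarbonyl member is early.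

The charges on the two atoms of the carbon-oxygen bond close the survey. In rising order of the charge on C6 at the transition state: the methoxy member, -0.17 e; the chloro member, -0.14 e, and the fluoro member, -0.14 e, and the methoxycarbonyl member, -0.14 e, about the same. On the aldehyde side, the saddle points show O7 with a charge of -0.53 e at the transition state of the methoxy member and O7 with a charge of -0.48 e at the transition state of the fluoro member. The two remaining members show O7 with a charge of -0.46 e at the transition state of the chloro member and O7 with a charge of -0.44 e at the transition state of the methoxycarbonyl member.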